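Looking at `C[C:1]1(O)[NH:3][C:4](=O)[CH2:9]1`, the forecaster thought of a four-membered ring coming apart into two unsaturated fragments. Let us put that on the board. The ring holds C1, N3, C4 and C9. C1 carries a methyl group and a hydroxyl group, and C4 carries the carbonyl oxygen. Two ring bonds are given as the ones that go: C1-C9 breaks and N3-C4 breaks. What remains is `[H]/N=C(/C)O` on one side and `C=C=O` on the other.

Now the reasoning we want to retell. The forecaster reasoned that a four-electron ring opening of this kind should be formally forbidden, so the two cleavages would run unevenly. It reasoned that the methyl and hydroxyl groups would support positive character at C1, and that the lone pair on N3 would push density toward C4. From this the forecaster concluded that N3-C4 would be the bond stretched further at the saddle point, while C1-C9 would trail with a smaller stretch. On the energy, the forecaster argued that opening the small ring should help, but that giving up the amide conjugation and the forbidden character would keep the climb costly. The forecaster assumed that the step would cost energy overall, and it inferred that the transition state would therefore come late.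

We turn to what the calculation gives, geometry before anything else. The ring starts with C1-C9 at 1.57 Å at the reactant end of the path and N3-C4 at 1.38 Å. At the saddle point the calculation gives lengths of 2.38 Å for C1-C9 and 1.51 Å for N3-C4 at the transition state. The mode that carries the system across is a single imaginary frequency of 340i cm-1, and of the stretching of the two breaking bonds in the imaginary mode, C1-C9 makes up 87%.

To ask how far each bond has gone we need a convention: charges are IAO charges and bond orders are Wiberg bond orders in the IAO basis, at B3LYP-D3(BJ)/def2-SVP. With that in hand, the bond order of N3-C4 at the transition state, 0.85, is larger than that of C1-C9, 0.32. In terms of progress, C1-C9 has made 66% of its change in bond order at the transition state, and N3-C4 has made 28% of its change in bond order. As for the sequence, along the path N3-C4 lags behind C1-C9, and along the path the bonds change in one stage. The two bonds that stay in the fragments show a bond order of 1.31 for C9-C4 at the transition state and a bond order of 1.32 for C1-N3. Where does the charge go as the ring opens? The methylene carbon goes from -0.33 e on C9 at the reactant end of the path to -0.49 e on C9 at the transition state. Its former partner goes from 0.34 e on C1 at the reactant end of the path to 0.40 e on C1 at the transition state.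

How high is the climb? One more convention for the energies: barriers are counted from the minimum at the reactant end of the path; unless something else is named they are given in electronic energy, in the gas phase, at ωB97M-V/def2-TZVP//B3LYP-D3(BJ)/def2-SVP. The calculation gives a barrier of 47.5 kcal/mol in electronic energy above the minimum at the reactant end of the path at ωB97M-V/def2-TZVP//B3LYP-D3(BJ)/def2-SVP in the gas phase. For the step as a whole it gives a reaction energy of 22.0 kcal/mol in electronic energy between the minima at the two ends of the path at ωB97M-V/def2-TZVP//B3LYP-D3(BJ)/def2-SVP in the gas phase.

Now we go through the guesses one by one. On the height of the climb, the blind forecast of 44.0 kcal/mol for the barrier in electronic energy above the minimum at the reactant end of the path at ωB97M-V/def2-TZVP//B3LYP-D3(BJ)/def2-SVP in the gas phase came out 3.5 kcal/mol too low. On the carbon-carbon distance, the blind forecast of 2.05 Å for C1-C9 at the transition state came out 0.33 Å too short. On the amide bond, the forecast of 2.20 Å for N3-C4 came out 0.69 Å too long. For the place of the saddle point along the path we note that on average the two breaking bonds stand at 47% of their change in bond order, and the blind forecast that the transition state would be late does not hold: this is a central transition state.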